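`C/[N:8]=[C:1](\C)[O:6][c:4]1ccccc1F>>C[N:8]([C:1](C)=[O:6])[c:4]1ccccc1F`

`CC(=O)c1cccc[c:4]1[O:6]/[C:1](C)=[N:8]/C>>CC(=O)c1cccc[c:4]1[N:8](C)[C:1](C)=[O:6]`

The pair shown is made of two reactions of a single class: from left to right as drawn, a Chapman rearrangement each time.

One group separates the two structures: the fluoro member has a fluorine atom on the aryl ring where the acetyl member has an acetyl group, attached through its carbonyl carbon. Now the two sides, which read the same way for both members. Left-hand side: ring carbon C4 holds O6, O6 is singly bonded to C1, and C1 carries a methyl group and a double bond to N8, which has a methyl group of its own. That makes it an aryl imidate. Right-hand side: C4 holds N8, N8 also carries its methyl group and C1, and C1 is a carbonyl carbon with O6 as its oxygen. That makes it a tertiary amide. Bond changes, for both members: C4-N8 is the new bond, C4-O6 is lost, O6-C1 rises to a double bond and C1-N8 drops to a single bond. Note to self on position: the changed group is on none of these atoms. On each side it sits on the ring carbon next to C4, so it neighbours O6's ring carbon on the left-hand side and N8's ring carbon on the right-hand side.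

The structures of reactants and products were optimised once, at B3LYP-D3(BJ)/def2-SVP, and their harmonic frequencies come from that level too; the four reaction energies are computed at B3LYP-D3(BJ)/def2-SVP for the gas phase; reaction energies are ranked with their signs, the more negative being the lower, and not ranked at 1.0 kcal/mol or less apart; a reaction energy is, for both members, the difference between the reactant and the product, each at its lowest located minimum, left-hand side subtracted from right-hand side; in the free energies the temperature is 298.15 K and each molecule is an ideal gas at 1 atm.

Taken in electronic energy, the reaction energy is -21.9 kcal/mol in the fluoro member's case and -19.8 kcal/mol in the acetyl member's; the two differ by 2.1 kcal/mol, with the fluoro member the lower.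

In free energy the fluoro member shows a reaction energy of -20.8 kcal/mol, the acetyl member one of -18.6 kcal/mol, so that the fluoro member lies 2.2 kcal/mol lower.

Run the acetyl member's reaction forwards and the fluoro member's backwards, on paper: the energy of that exchange is the acetyl member's reaction energy less the fluoro member's.

The shifts from electronic energy to free energy are +1.1 kcal/mol (the fluoro member) and +1.2 kcal/mol (the acetyl member): the difference goes from +2.1 kcal/mol to +2.2 kcal/mol, a change of 0.1 kcal/mol.

Within the class (178 counted pairs from 132 reactions), by size, reaction energies shift by 1.0 kcal/mol in the median and differences change by 0.5 kcal/mol; eight in ten differences change by no more than 0.9 kcal/mol; ranking is possible in electronic energy for 67 pairs: in free energy the ranking comes out the same in 55, opposite in none, too close to call in 12; this pair is part of that count.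

In the case of one more pair from this class, take the difference in free energy to be its value in electronic energy: within 0.9 kcal/mol of that value eight times out of ten; in 55 of the 67 ranked pairs the lower member stays the same; one reaction energy alone shifts by 1.0 kcal/mol in the median, at least double the 0.5 kcal/mol of a difference; whether the harmonic treatment is right in itself, these counts do not say.

The rule, applied to this pair, misses by 0.1 kcal/mol, within the 0.9 kcal/mol allowed; and the fluoro member keeps the lower reaction energy from electronic energy to free energy.

How often such an estimate holds was counted on some computed cases of the class; for further cases it may hold less often.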